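The forecaster thought at once of an intramolecular cycloaddition on seeing `[CH2:8]=[CH:1]/[CH:5]=[CH:9]/COC/[CH:4]=[CH:7]/C(F)(F)F`. The structure as drawn carries a diene, C9 to C5 to C1 to C8, and a separate double bond, C7-C4. C8 is the free methylene end of the diene, and C9 is joined to the ether chain. C7 bears the trifluoromethyl group, and C4 is joined to the other end of the same chain.

What must change can be read off the product `FC(F)(F)[C@H:7]1[CH2:8][CH:1]=[CH:5][C@H:9]2COC[C@@H:4]21`. C8-C7 forms and C9-C4 forms, so a six-membered carbocycle closes. The three atoms of the ether chain, with C4 and C9, make up a five-membered cyclic ether fused to it. C1-C5 rises to a double bond. C8-C1, C5-C9 and C7-C4 each drop to a single bond. The path treated is the trans one.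

How high would the climb be? The forecaster reasoned that the trifluoromethyl group would pull density out of the alkene and ease the reaction. It reasoned that the link between the two reacting parts would spare some of the cost of bringing them into place. The forecaster assumed that the trans arrangement of the short chain would add a penalty, and it expected a moderate barrier from these effects.

What of the two new bonds at the saddle point? The forecaster argued that the short chain would press C9 and C4 toward each other. The contact between the free methylene end and the carbon with the trifluoromethyl group was expected to trail, so the forecaster pictured unequal distances.

Where on the path would the saddle point stand? The forecaster judged that both new bonds would be only partly made and that the diene would be only partly reshaped, so it expected a central transition state.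

Now the geometry. The optimised saddle point has C8-C7 at 2.37 Å at the transition state. The forecast of 2.38 Å for C8-C7 was 0.01 Å too long, which counts as a hit.

The bond at the chain comes next: the same structure shows C9-C4 at 2.17 Å. On this second distance, the forecast of 2.16 Å for C9-C4 was 0.01 Å too short, which counts as a hit. For scale, the ring once closed has C8-C7 at 1.55 Å at the product end of the path and C9-C4 at 1.53 Å.

The energy needs a convention: unless something else is named, an energy here is an electronic energy at PBE0-D3(BJ)/def2-TZVP on geometries from B3LYP-D3(BJ)/def2-SVP in the gas phase, and a barrier is counted from the minimum at the reactant end of the path. The calculation finds a barrier of 15.7 kcal/mol in electronic energy above the minimum at the reactant end of the path at PBE0-D3(BJ)/def2-TZVP//B3LYP-D3(BJ)/def2-SVP in the gas phase. The blind forecast of 24.0 kcal/mol for the barrier in electronic energy above the minimum at the reactant end of the path at PBE0-D3(BJ)/def2-TZVP//B3LYP-D3(BJ)/def2-SVP in the gas phase was 8.3 kcal/mol too high. The ring closure as a whole comes with a reaction energy of -46.2 kcal/mol in electronic energy between the minima at the two ends of the path at PBE0-D3(BJ)/def2-TZVP//B3LYP-D3(BJ)/def2-SVP in the gas phase, and the path has a single stage.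

How far have the bonds come at the top? A word on the measures: the charges are IAO charges and the bond orders are of Wiberg's kind, in the IAO basis, at B3LYP-D3(BJ)/def2-SVP. By these measures, C8-C7 stands at 31% of its change in bond order at the transition state, and C9-C4 stands at 35% of its change in bond order. Among the bonds of the old pi system, the saddle point has C1-C5 with a bond order of 1.36, C8-C1 with a bond order of 1.55 and C7-C4 with a bond order of 1.49. The two forming bonds have made 33% of their change in bond order on average. As to the place of the saddle point on the path, the blind forecast that the transition state would be central does not hold: the transition state is early.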